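`C[O:8][CH2:4][CH2:5]C`

Question: what does replacing a hydrogen on C5 by a methyl group do to the barrier and to the transition state of this fragmentation?

Common to both reactions is the methyl ether skeleton and the set of reacting atoms. O8 carries a methyl group and is bonded to C4, C4 carries H4 and is bonded to C5. In each case C5-H4 forms, C4-H4 breaks, and the bond between C4 and C5 breaks, the three reacting atoms making a three-membered ring at the transition state. One fragment is `[CH-]=[O+]C` in both members; the other is an alkane. The hydrogen member is `C[O:8][CH2:4][CH2:5]C>>C[O+:8]=[CH-:4].C[CH3:5]` and the methyl member is `C[O:8][CH2:4][CH:5](C)C>>C[O+:8]=[CH-:4].C[CH2:5]C`.

The changed group sits on C5, an atom that takes up one bond and gives up another. How high is each barrier? How far has each bond at C5 come at the saddle point? Where does the step end?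

On conventions, the level is ωB97M-V/def2-TZVP//B3LYP-D3(BJ)/def2-SVP in the gas phase and the energies are given in electronic energy, unless something else is named; a barrier is counted from the minimum at the reactant end of the path. At this level of theory, the barrier of the methyl member and that of the hydrogen member lie 0.6 kcal/mol apart, which counts as about the same.

Now the two transition states, with the note that bond orders are Wiberg bond orders in the IAO basis, at B3LYP-D3(BJ)/def2-SVP. The carbon-carbon bond at the substituted atom is the one to ask about at the start: the calculation gives that the share of its change in bond order that C5-C4 has made at the transition state of the hydrogen member, 46%, and the share of its change in bond order that C4-C5 has made at the transition state of the methyl member, 49%, are about the same. Next comes the new bond at the same atom, where at this level the share of its change in bond order that C5-H4 has made at the transition state of the hydrogen member, 34%, and that at the transition state of the methyl member, 34%, are about the same. The bond that releases H4 stands one atom away from the methyl group, and the calculation finds that the share of its change in bond order that C4-H4 has made at the transition state of the hydrogen member, 34%, and that at the transition state of the methyl member, 35%, are about the same. Averaged over these bonds, the calculation gives that the mean share of their change in bond order that the three forming and breaking bonds have made at the transition state of the hydrogen member, 38%, and that at the transition state of the methyl member, 40%, are about the same, and the transition state is early in both members. How evenly do the bonds change? By this model, the synchronicity at the transition state of the hydrogen member, 0.90, and that at the transition state of the methyl member, 0.88, are about the same. As for the end of the step, at this level the reaction energy in electronic energy between the minima at the two ends of the path at ωB97M-V/def2-TZVP//B3LYP-D3(BJ)/def2-SVP in the gas phase for the methyl member, 66.2 kcal/mol, is higher than that for the hydrogen member, 65.0 kcal/mol.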